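`CO[c:1]1[cH:5][cH:2]oc(=O)[cH:7]1.CS[C:4]#[C:8]C>>CO[C:1]1=[CH:5][C@H:2]2OC(=O)[C@@H:7]1[C:4](SC)=[C:8]2C`

`CO[c:1]1[cH:5][cH:2]oc(=O)[cH:7]1.CO[C:4]#[C:8]C>>CO[C:1]1=[CH:5][C@H:2]2OC(=O)[C@@H:7]1[C:4](OC)=[C:8]2C`

Read from left to right, both reactions drawn here are of one class: each is a Diels-Alder reaction of a 2-pyrone with an alkyne.

Same in both: the pyrone, a lactone ring holding a ring oxygen with a carbonyl carbon next to it. Its other four ring atoms run C7, C1, C5, C2, with C7 bonded to the carbonyl carbon and C2 to the ring oxygen. C1 carries a methoxy group in both reactions. Note to self: that one is fixed, and the member names refer to the alkyne only.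

The partner each time is an internal alkyne, C4 triple-bonded to C8, with a methyl group on C8. The same two bonds form in both: C7-C4 and C2-C8. None breaks as drawn. C4-C8 ends up as a double bond, C1-C7 and C2-C5 drop to single bonds, and C1-C5 rises to a double bond.

The one change sits on C4, an atom that gains a bond: the methylthio member has a methylthio group there, attached through sulfur, and the methoxy member has a methoxy group, attached through oxygen.

Each product is a bicyclic lactone with C2 and C7 as bridgeheads. Three two-atom bridges link them: C5 and C1, C8 and C4, and the ring oxygen with the carbonyl carbon.

Each structure is the one optimised at B3LYP-D3(BJ)/def2-SVP, whatever the level of its energy; which barrier is the lower is said only for gaps over 1.0 kcal/mol; both members' barriers are counted from the separated molecules; every barrier below is an electronic energy in the gas phase.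

At B3LYP/def2-SVP the barrier is 33.7 kcal/mol for the methylthio member and 32.1 kcal/mol for the methoxy member; between the two lies a gap of 1.6 kcal/mol, the methoxy member being the lower.

At B3LYP-D3(BJ)/def2-SVP, the methylthio member has a barrier of 22.1 kcal/mol and the methoxy member one of 22.2 kcal/mol; at 0.1 kcal/mol apart the two are too close to call.

The barriers move by -11.6 kcal/mol for the methylthio member and by -9.9 kcal/mol for the methoxy member between B3LYP/def2-SVP and B3LYP-D3(BJ)/def2-SVP: the gap (the methoxy member's barrier less the methylthio member's) goes from -1.6 kcal/mol to +0.1 kcal/mol and so moves by 1.7 kcal/mol.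

Across 533 counted pairs of 315 reactions in this class, 9.3 kcal/mol is the median size of a barrier's move and 0.9 kcal/mol that of a gap's; eight of ten gaps move by 2.0 kcal/mol or less; the order that is called at B3LYP/def2-SVP, in 329 pairs, stands at B3LYP-D3(BJ)/def2-SVP in 238, is turned round in 6 and is too close to call in 85; this pair is one of those counted.

With a further pair of the class in view, the estimate of the gap at B3LYP-D3(BJ)/def2-SVP is the gap at B3LYP/def2-SVP, to within 2.0 kcal/mol in eight cases of ten; a single barrier is another matter: its median move, 9.3 kcal/mol, is at least twice the gap's, 0.9 kcal/mol; these numbers are on the change of level alone, not on how true either level is.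

With 1.7 kcal/mol, the move of this pair's gap lies within the 2.0 kcal/mol that eight of ten keep; the methoxy member has the lower barrier at B3LYP/def2-SVP; at B3LYP-D3(BJ)/def2-SVP the two are too close to call.

How often such an estimate holds was counted on some computed cases of the class; for further cases it may hold less often.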